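A methoxy group and a trifluoromethyl group are the groups that sit next to the reacting atoms in `COC=[C:8]=[O:3].O=[C:6]=[CH:9]C(F)(F)F>>CO/C=[C:8]1/[O:3][C:6](=O)[C@H:9]1C(F)(F)F`.

The step drawn here, read from left to right, is a [2+2] cycloaddition of two ketenes to a 4-alkylidene beta-lactone (the diketene type).

What does the molecule with the methoxy group bring? It is a ketene with C8 as its central carbon and O3 as the oxygen on that carbon. C8 is doubly bonded to O3 on one side and to an unlabelled carbon on the other. That unlabelled carbon carries one hydrogen and the methoxy group, joined through its oxygen.

What does the other molecule bring? It is a ketene too, with C6 as its central carbon. C6 is doubly bonded to C9 and to an oxygen that bears no label. C9 is the end carbon, and it carries one hydrogen and the trifluoromethyl group directly.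

Which bonds change? Two bonds form, and each links one ketene to the other. C9-C8 forms and joins carbon to carbon. C6-O3 forms and joins carbon to oxygen. C9-C6 drops to a single bond, and C8-O3 drops to a single bond. Every atom of both ketenes stands in the product.

What does the product hold that neither ketene held? It holds a ring of four atoms: C8, O3, C6 and C9. The double bond to the carbon with the methoxy group now stands outside that ring at C8, and the carbonyl group stands outside it at C6. C9, with its hydrogen and its trifluoromethyl group, is a stereocentre drawn in one configuration.

In this class two molecules meet at the saddle point; level, geometries and harmonic frequencies: B3LYP-D3(BJ)/def2-SVP; ideal gases, 298.15 K, 1 atm each; barriers count from the separated molecules. A Gibbs free energy of activation adds to the electronic barrier the changes in zero-point energy, thermal enthalpy and, times minus the temperature, entropy. A correction of +14.8 kcal/mol leads from 16.6 kcal/mol in electronic energy to 31.4 kcal/mol in free energy. By itself the entropy term is +14.1 kcal/mol: two molecules that moved freely are one unit at the saddle point, and that motion is now vibration. In the 272 reactions counted for this class the median correction is +14.0 kcal/mol, four in five from +13.1 kcal/mol to +14.9 kcal/mol; here it lies inside that range. Adding 14.0 kcal/mol to the electronic barrier of each of these reactions gave the one in free energy to within 0.9 kcal/mol in at least four cases in five: the margin to keep. For this reaction the sum is 30.6 kcal/mol, the computed barrier 31.4 kcal/mol: a gap of 0.8 kcal/mol, inside the margin.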